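The ring of atoms in which the bonds change is read from the reaction as drawn: `[CH:1]#[N+:7][NH-:2].CC[C:6]#[C:3]C(=O)OC>>CC[c:6]1[nH:2][n:7][cH:1][c:3]1C(=O)OC`. One partner, `[CH:1]#[N+:7][NH-:2]`, is a chain of three atoms. C1 carries one hydrogen and is joined to N7 by a triple bond; N7 carries the formal positive charge and is joined by a single bond to N2, which carries one hydrogen and the formal negative charge. The other partner, `CC[C:6]#[C:3]C(=O)OC`, is an alkyne with C3 and C6 as its two triple-bonded carbons. The product, `CC[c:6]1[nH:2][n:7][cH:1][c:3]1C(=O)OC`, is a pyrazole. The step drawn here, read from left to right, is a 1,3-dipolar cycloaddition of a nitrile imine to an alkyne.

At the saddle point the reacting atoms C1, N7, N2, C6 and C3 form a ring of five atoms. Two new bonds arise in the same step: C1-C3 forms between the carbon end of the nitrile imine and the alkyne carbon C3, and N2-C6 forms between its nitrogen end and the alkyne carbon C6. The drawn product has these two bonds in its ring. Going round that ring from N2, the atoms run N7, C1, C3 and C6, and C6 is bonded back to N2.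

The three other bonds of the ring are present on both sides of the arrow. C1-N7 is drawn as a triple bond in the nitrile imine and stands as a ring bond in the product. C3-C6 is the triple bond of the alkyne as drawn and likewise stands as a ring bond in the product. N7-N2 joins the same two nitrogens on both sides. The atoms keep their hydrogens: the hydrogen on C1 and the hydrogen on N2 stay where they are drawn in the nitrile imine.

The reacting atoms bear different groups. The two ends of the nitrile imine, C1 and N2, carry one hydrogen each, and the middle atom N7 carries no group. The two alkyne carbons carry no hydrogen. C3 bears the methyl ester group, attached through its carbonyl carbon, and C6 bears an ethyl group, attached through its methylene carbon. The ester-bearing carbon is thus the one joined to C1, and the ethyl-bearing carbon is the one joined to N2. The ester group and the ethyl group stand on C3 and C6 in the product as well.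

Energies are electronic, at B3LYP-D3(BJ)/def2-SVP in the gas phase, counted from the complex of the two partners; how far a bond has come means the share made of its change in Wiberg bond order between the path's two ends. 14.0 kcal/mol is the barrier, -105.8 kcal/mol the reaction energy. The saddle point in numbers: C1-C3 2.31 Å (bond order 0.20) and N2-C6 2.50 Å (bond order 0.17). The 149 steps of its class, computed alike, have a median of 15% for how far the two forming bonds have come at the saddle point, and eight of ten lie between 13% and 17%; here it is 15% on the mean: this step lies inside that span. Halved at the median of their reaction energies, -107.9 kcal/mol, these steps show a median of 14% at the saddle points of the more downhill half and of 16% in the other half: 2 points apart, the more downhill half the less far along, but step by step the tie is weak (a correlation of +0.44 between reaction energy and progress; under +0.50): in this class the two halves do not part clearly; this step is of the less downhill half. Three classes, computed alike and ordered by their median reaction energies, each with that median and, behind it, the median of how far the bonds have come at its saddle points: this step's class, 149 steps: -107.9 kcal/mol, 15%; a loss of carbon dioxide from a beta-lactone ([2+2] cycloreversion to an alkene), 142 steps: -14.7 kcal/mol, 59%; a [2+2] cycloreversion of a beta-lactone to a ketene and a carbonyl compound, 143 steps: +25.4 kcal/mol, 62%. A next step of this step's class has 2 points to allow for around the class's median: eight of ten or more of its steps keep within that.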